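Bonds to sort out in `c1coc(C[C:7]#[CH:1])n1.C[S:8][OH:4]>>C[S@@:8]([C:7](Cc1ncco1)=[CH2:1])=[O:4]`: C1-H4 and C7-S8 have to be made, O4-H4 has to be broken. The step drawn here, read from left to right, is a syn addition of a sulfenic acid to an alkyne over five centres, giving the vinyl sulfoxide. On the left stands a terminal alkyne, with C1 as the end carbon carrying its one hydrogen and C7 as the inner alkyne carbon. C7 carries a methylene group, and that methylene is attached to an oxazole, a five-membered ring, at the ring carbon lying between the ring oxygen and the ring nitrogen. The partner is methanesulfenic acid: S8 bears a methyl group and O4, and O4 bears H4. On the right stands one molecule, the vinyl sulfoxide. H4 passes from O4 to C1, which carries two hydrogens on this side and forms a methylene end. S8 sits on C7, the carbon that bears the methylene link to the ring, and C7 has no hydrogen on either side. C1-C7 is drawn triple in the alkyne and double in the product. The link between S8 and O4 is drawn single in the acid and double in the sulfoxide. S8 has three partners on this side, the methyl carbon, O4 and C7, and the product is drawn with a defined configuration at sulfur.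

A reaction energy is the difference between the separate, relaxed molecules of the two sides; both levels are run on one set of geometries, from B3LYP-D3(BJ)/def2-SVP; the comparison is of electronic energies in the gas phase. For this step the calculation gives a reaction energy of -29.3 kcal/mol at B3LYP-D3(BJ)/def2-SVP and of -34.7 kcal/mol at B3LYP-D3(BJ)/def2-TZVP: a shift of -5.4 kcal/mol. For this class (289 counted steps), shifts run from -6.6 kcal/mol to -4.5 kcal/mol in eight cases of ten, with a median of -5.9 kcal/mol; among those counted, this step lies inside that span. Given a further step of the class, take 5.9 kcal/mol off the value at B3LYP-D3(BJ)/def2-SVP, and the result estimates its reaction energy at B3LYP-D3(BJ)/def2-TZVP, usually to within 1.4 kcal/mol, as far as that span reaches from the median; such a margin covers the move from one level to the other and says nothing of the error left at the second. Worked on this step, -29.3 kcal/mol less 5.9 kcal/mol makes -35.2 kcal/mol, against -34.7 kcal/mol at B3LYP-D3(BJ)/def2-TZVP; 0.5 kcal/mol apart, inside the margin.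

How often such an estimate holds was counted on some computed cases of the class; for further cases it may hold less often.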